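How high is the barrier for this step, and how long is the new bond at the transition state: `c1(Sc2n[cH:9][cH:7][c:2](NC(=O)C=C)n2)c(OC)nc(nc1OC)N1CCCC1.[CH3:1]>>c1(c(c(OC)nc(N2CCCC2)n1)SC1=N[CH:9][C@H:7]([C:2](=N1)NC(C=C)=O)[CH3:1])OC`?

The forecaster thought that the new bond from C7 to C1 would make C7 tetrahedral and cost the ring its aromatic character. That loss should set an intrinsic electronic barrier, as for additions of this radical to simple arenes. The methyl radical was thought to be weakly nucleophilic. It would prefer the electron-poor carbons next to the ring nitrogens. C7 was thought to be the least electron-poor ring carbon, so the forecaster expected limited polar help. It reasoned that the amide nitrogen on C2 and the sulfur on the far ring carbon would push some density around the ring, and that the delocalised radical would be reasonably stabilised. The electronic barrier should therefore stay somewhat under that intrinsic value. The forecaster judged the thioaryl group too remote to interfere at C7. Going to free energy should then add the cost of joining two species into one. The lost translational and rotational freedom of the small radical would be only partly repaid by new soft modes. The forecaster judged the step to be clearly exothermic but not strongly so, and it expected a somewhat early transition state. It reasoned that the forming bond should therefore stay long.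

Now let us put the calculation beside that reasoning. As drawn, the step is an attack of a small carbon radical on a ring carbon of a six-membered aromatic ring. Both geometries and energies rest on the neural network potential OrbMol v2. Gas-phase free energy (Grimme's treatment of low modes, at 298 K and 1 atm) is meant, counted from the separated molecules.

Take the height of the step: the methyl radical and the substrate face a barrier that comes to 18.9 kcal/mol. The blind guess of 17.5 kcal/mol for the barrier lay 1.4 kcal/mol too low. The step as a whole carries a reaction energy that comes to -4.9 kcal/mol between the isolated, relaxed molecules of both sides. The path started from a single starting conformer.

Next, look at the geometry. In the drawn product, C7 is bonded to C1, and C7-C9 and C2-C7 are single bonds. The ring bonds at C7 come with C7-C9 measuring 1.38 Å at the reactant end and C2-C7 measuring 1.39 Å at the reactant end of the path. A second pair is C7-C9 measuring 1.41 Å at the transition state and C2-C7 measuring 1.41 Å at the saddle. A third pair is C7-C9 measuring 1.50 Å at the product end of the path and C2-C7 measuring 1.50 Å at the product end.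

The new bond comes now, with C7-C1 of length 1.54 Å at the path's product end. That leaves your second question, answered by C7-C1 measuring 2.20 Å at the transition state. The forecast of 2.29 Å for C7-C1 ended up 0.09 Å too long. The potential imitates ωB97M-V/def2-TZVPD. The energy of the separated reactants was raised by four tenths of a kcal/mol, to agree with DFT on related steps.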